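Which bonds have to be made and broken, and between which named atoms, in `CN1[CH2:5][C:6](F)=[C:7](C)[CH2:3]1>>Cn1[cH:5][c:6](F)[c:7](C)[cH:3]1.[H][H]`? The step drawn here, read from left to right, is a loss of dihydrogen from a five-membered ring (a 1,4-elimination across the ring). What do you have on the left? You have one molecule, `C[C:7]1=[C:6](F)[CH2:5]N(C)[CH2:3]1`: a ring of one nitrogen and four carbons, with a methyl group on the nitrogen. C6 carries a fluorine atom, C7 carries a methyl group, and the two share the ring's double bond. And the reacting carbons? C5 is a methylene carbon holding H5, C3 is a methylene carbon holding H3, and you will find each of them bonded to the nitrogen. What stands on the right? You now have two molecules: the substituted pyrrole `C[c:7]1[cH:3]n(C)[cH:5][c:6]1F` and dihydrogen, `[H][H]`. The new bond is H5-H3, while H5-C5 and C3-H3 are gone. Inside the ring, C5-C6 rises to a double bond, C7-C3 rises to a double bond, and C6-C7 drops to a single bond.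

By reaction energy is meant the difference between the separate, relaxed molecules of the two sides; electronic energies in the gas phase are used throughout; the two levels differ in how the energy is computed, not in the structures: the geometries are those of B3LYP-D3(BJ)/def2-SVP. From B3LYP/def2-SVP to B3LYP-D3(BJ)/def2-SVP this step's reaction energy goes from 7.4 kcal/mol to 9.2 kcal/mol: a shift of +1.8 kcal/mol. Within the class, over 210 counted steps, the median shift is +1.7 kcal/mol, with eight of ten between +1.4 kcal/mol and +2.1 kcal/mol; this step is among those counted and lies inside that span. For a further step of this class, the class's rule gives that step's reaction energy at B3LYP-D3(BJ)/def2-SVP as the one at B3LYP/def2-SVP plus 1.7 kcal/mol, give or take 0.4 kcal/mol, that span's farthest reach from its median; the margin is on the shift between the two levels alone, not on how accurate either level is. For this step the rule yields 7.4 kcal/mol plus 1.7 kcal/mol, that is 9.1 kcal/mol; the value computed at B3LYP-D3(BJ)/def2-SVP is 9.2 kcal/mol; the two values lie 0.1 kcal/mol apart, inside the margin.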